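We put two drawings on the board: `Cc1n[n:1][c:11]([CH3:5])o1>>Cc1n[n:1]([CH3:5])[c-:11][o+]1` is the first reaction and `[nH]1[n:12][n:9][c:13]([CH3:2])[cH:10]1>>N1[N-:12][NH:9][C:13](=[CH2:2])[CH+:10]1` is the second reaction. Each carries labels on the atoms we want to follow, and we take them in turn, reading each drawing from left to right.

Let us start on the left of the first reaction. What goes in is a five-membered ring built from two carbons, two nitrogens and an oxygen, an oxadiazole. Walking round it, we pass the oxygen, then a carbon with a methyl group, then the two nitrogens side by side, then C11, and so back to the oxygen. C11 carries the other methyl group, whose carbon is C5. N1 is the ring nitrogen bonded to C11.

Now the right side. There C5 is bonded to N1, and C11 no longer carries a methyl group. The C5-C11 bond breaks. The C5-N1 bond forms. Read as a movement, a methyl group shifts from a ring carbon to the ring nitrogen next to it. The ring keeps its five atoms in the same sequence. What stands at the end that was absent at the start is a pair of formal charges: C11 is drawn with a negative charge and the ring oxygen with a positive one. The methyl group on the other ring carbon sits where it sat. All the hydrogens of this molecule belong to the two methyl groups, and each hydrogen stays on its own carbon through the drawing. How high does the calculation put the climb for a methyl group crossing from C11 to N1? Each barrier is counted from the minimum at the reactant end of the path; all stand at ωB97M-V/def2-TZVP on geometries from B3LYP-D3(BJ)/def2-SVP in the gas phase. Zero-point and thermal terms come from a frequency calculation at B3LYP-D3(BJ)/def2-SVP, at 298.15 K. From electronic energy to free energy, the first reaction's barrier in kcal/mol reads 86.9 (electronic energy), 84.7 (zero-point energy added), 84.5 (enthalpy), 84.5 (free energy, harmonic, 1 atm), 84.5 (free energy, low modes after Grimme, 1 M).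

Turn now to the left of the second reaction. What goes in is again a five-membered ring, this time with three nitrogens in a row and two carbons, a triazole. The nitrogen at one end of the row carries a hydrogen and is bonded to C10. N12 stands in the middle of the row. N9 stands at the other end and is bonded to C13. C10 carries a hydrogen of its own. C13 carries a methyl group whose carbon is C2, and H2 is one of the hydrogens on C2.

On the right side, the former H2 sits on N9. The C2-H2 bond breaks. The N9-H2 bond forms. A hydrogen has shifted from the methyl carbon to the ring nitrogen bonded to C13, and the ring atoms keep their sequence. The drawing changes in further places. The C2-C13 bond rises to a double bond, which turns the methyl group into a methylene group on the ring. The C13-C10 bond drops to a single bond, and the N12-N9 bond drops to a single bond as well. The end of the arrow also brings formal charges: N12 is drawn with a negative charge and C10 with a positive one. The nitrogen that held its hydrogen at the start still holds it, and C10 keeps its own. And how high does the calculation put the climb for H2 crossing from C2 to N9? The barrier of the second reaction, kind by kind, in kcal/mol: 83.7 (electronic energy), 79.7 (with zero-point energy), 79.5 (enthalpy), 80.1 (free energy, harmonic, 1 atm), 79.9 (free energy, low modes after Grimme, 1 M). Moving the standard state from 1 atm to 1 M leaves both free-energy barriers as they are: in each reaction one species goes in and one saddle point comes out. The low modes' treatment after Grimme moves the first reaction's barrier by 0.0 and the second's by -0.2 kcal/mol in the last step, apart from the standard state.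

Back to the two drawings. Both hold a five-membered ring with a methyl group on a ring carbon, and both keep the sequence of ring atoms from left to right. In the first reaction a whole methyl group moves and every hydrogen stays on its carbon. In the second reaction a hydrogen moves and a methyl group becomes a methylene group. Both moving groups land on a ring nitrogen. The ring of the first reaction holds an oxygen, and the ring of the second reaction holds three nitrogens. Both right-hand drawings carry a positive and a negative formal charge, on oxygen and carbon in one, on carbon and nitrogen in the other. With both drawings side by side, one or more of the bonds that form or break in the second reaction end at a hydrogen atom, in the first reaction none does; both start from one molecule and end as one; the two are paired because their electronic barriers lie within 5.0 kcal/mol, their heavy atoms within three, they share no molecule and are not of one class. In electronic energy the first reaction's barrier is the higher by 3.2 kcal/mol, in free energy (low modes after Grimme, 1 M) by 4.6 kcal/mol: the gap has grown by 1.4 kcal/mol. Zero-point energy gives +1.8, the step to enthalpy 0.0, the step to free energy -0.6 and the last step +0.2 kcal/mol to the first reaction's barrier less the second's; a plus raises the first reaction's barrier against the second's. Of the four steps zero-point energy moves the gap most; in 74 of every 100 pairs of this kind (a hydrogen at the changing bonds in one reaction alone; both from one molecule to one) chosen as this one is, computed alike, in which one step leads at all, the same step leads; what zero-point energy gives, the step to free energy takes back in part. Zero-point energy shifts the second reaction's barrier by -4.0 and the first reaction's by -2.2 kcal/mol; the lower of the two steps is the second reaction's.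

In the second reaction as drawn, the C2-H2 bond that breaks sits in the methyl group on C13, outside the ring. Counted off the drawings, the first reaction has six bonds to hydrogen at its start and the second five. Above 2,500 cm-1 the first reaction has six modes in the reactant and six at the saddle point, the second five and four; in both the first count equals the number of bonds to hydrogen atoms; in the second reaction one bond to hydrogen breaks, C2-H2, and one such mode is missing at the saddle point; in the first reaction none breaks and none is missing. Of the two zero-point steps the modes above 2,500 cm-1 give +0.2 in the first reaction and -4.5 kcal/mol in the second, the lower in the second reaction; all other modes together give -2.4 in the first and +0.5 kcal/mol in the second. The zero-point step is the lower where a hydrogen is among the atoms whose bonds form or break, as in 79 of 100 pairs of this kind; here every pair of the kind is counted, whichever step leads, and only the two zero-point steps are compared. Stretches of bonds to hydrogen make up the modes above 2,500 cm-1; the second reaction's saddle point has one such stretch fewer than the reactant, that of the bond to hydrogen that breaks, and that stretch's zero-point energy comes off the barrier; all other modes together close again 2.9 kcal/mol of the gap of 4.7 kcal/mol that the modes above 2,500 cm-1 put between the two zero-point steps.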